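The bonds that have to be made and broken are read from `C[C:4]([CH3:5])=[C:3](C)[CH-:10][N+:2]#[C:8]c1c(F)c(F)c(F)c(F)c1F>>C[C:4](=[CH2:5])/[C:3](C)=[CH:10]\[N:2]=[CH:8]\c1c(F)c(F)c(F)c(F)c1F`: H5-C8 is made and H5-C5 is broken. The step drawn here, read from left to right, is a [1,6] shift of hydrogen from a methyl group, cis to the dipole on the far carbon of the vinyl group, to the nitrile carbon of a C-vinyl nitrile ylide, giving a 2-azatriene. On the left stands a neutral molecule with separated formal charges: C10 carries the negative charge and one hydrogen, and N2 carries the positive charge. N2 is triply bonded to C8, and C8 bears a pentafluorophenyl group, a six-membered carbon ring with one fluorine on each of five positions, the sixth being joined to C8. C10 is joined to C3, which bears a methyl group and is doubly bonded to C4. C4 bears two methyl groups; the carbon of one of them is C5, which holds H5 and two further hydrogens. The six atoms C5, C4, C3, C10, N2 and C8 form an open chain, and H5 passes from one end of it to the other. On the right stands the same chain with no formal charge. C5 is now a methylene end with two hydrogens, and C5-C4 rises to a double bond. C4-C3 drops to a single bond, and C3-C10 rises to a double bond. N2 and C8 are doubly bonded, and C8 bears the former H5 and the ring. Along the chain of the product, three double bonds alternate with two single bonds. Each reaction energy is taken between the reactant and the product, each at its lowest located minimum; the two levels differ in how the energy is computed, not in the structures: the geometries are those of B3LYP-D3(BJ)/def2-SVP; all energies are electronic energies in the gas phase. At B3LYP-D3(BJ)/def2-SVP this step's reaction energy is -25.5 kcal/mol; at ωB97M-V/def2-TZVP it is -28.8 kcal/mol; that is a shift of -3.3 kcal/mol. Over 166 counted steps of this class, the same change of level shifts the reaction energy by -4.0 kcal/mol in the median, by -5.5 kcal/mol to -2.6 kcal/mol in eight of ten; this step, one of those counted, lies inside that span. For a further step in this class, the class's rule gives that step's reaction energy at ωB97M-V/def2-TZVP as the one at B3LYP-D3(BJ)/def2-SVP less 4.0 kcal/mol, allowing 1.5 kcal/mol, as far as that span reaches from the median; it is the shift's spread that the margin measures: how near either level comes to the true value is another matter. For this step the rule yields -25.5 kcal/mol less 4.0 kcal/mol, that is -29.5 kcal/mol; the value computed at ωB97M-V/def2-TZVP is -28.8 kcal/mol, 0.7 kcal/mol away, inside the margin; taken over unchanged, the value at B3LYP-D3(BJ)/def2-SVP would lie 3.3 kcal/mol from the one at ωB97M-V/def2-TZVP.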